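Let us start with what the drawing shows. Our first molecule, `[H]/[N:5]=[NH+:7]\[CH2-:2]`, is a chain of three heavy atoms: a methylene end C2 carrying the formal negative charge, a central N7 carrying the formal positive charge and one hydrogen, and a terminal N5 with one hydrogen, drawn with a double bond to N7. The other molecule, `N[CH:6]=O`, is a carbonyl carbon C6 bearing an amino group, the oxygen, and the hydrogen H6. In the product `N[C:6](=O)[CH2:2][NH:7][NH2:5]` the methylene carbon is attached to the carbonyl carbon, and H6 sits on the terminal nitrogen.

What must happen, then? C2-C6 forms, N5-H6 forms, and C6-H6 breaks. The amino group and the oxygen stay on C6 throughout. At the saddle point the reacting atoms C2, N7, N5, H6 and C6 make a ring of five atoms, and all three events belong to this one step.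

Now we need an energy, and a convention for it: energies are given in electronic energy at B3LYP-D3(BJ)/def2-SVP in the gas phase, unless something else is named, and a barrier is counted from the separated molecules. How high is the climb at the level that found the geometries? For this step we obtain a 23.2 kcal/mol barrier in electronic energy above the separated molecules at B3LYP-D3(BJ)/def2-SVP in the gas phase.

How does that number look once other levels are applied to the same optimised structures of the saddle point and the minima? We take them one after another. The next level on our board yields a 27.2 kcal/mol barrier in electronic energy above the separated molecules at M06-2X/def2-TZVP//B3LYP-D3(BJ)/def2-SVP in the gas phase. Set against the geometry's own level, in electronic energy in the gas phase, the change from B3LYP-D3(BJ)/def2-SVP to M06-2X/def2-TZVP//B3LYP-D3(BJ)/def2-SVP raises the barrier, counted from the separated molecules, by 4.0 kcal/mol.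

And the remaining level? Here the calculation finds a 26.3 kcal/mol barrier in electronic energy above the separated molecules at ωB97M-V/def2-TZVP//B3LYP-D3(BJ)/def2-SVP in the gas phase. Against our starting point again, in electronic energy in the gas phase, the change from B3LYP-D3(BJ)/def2-SVP to ωB97M-V/def2-TZVP//B3LYP-D3(BJ)/def2-SVP raises the barrier, counted from the separated molecules, by 3.1 kcal/mol.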